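`[CH:3]#[N+:4][CH2-:6].CN(C)C(=O)[C:2]1=[CH:1]CCC1`

Look at the drawn structures first, and start with what sits on the atoms that will react. C2 carries the dimethylamide group, and C1, its neighbour across the double bond, carries one hydrogen. That alkene lies in a ring of five carbons. In the other molecule N4 stands between C3 and C6, with a formal positive charge on N4 and a formal negative charge on C6. C3 has one hydrogen and C6 has two. Here is the step: `[CH:3]#[N+:4][CH2-:6].CN(C)C(=O)[C:2]1=[CH:1]CCC1>>CN(C)C(=O)[C@:2]12CCC[C@H:1]1[CH2:6][N:4]=[CH:3]2`. As drawn, from left to right, this step is a 1,3-dipolar cycloaddition of a nitrile ylide to an alkene. Which bonds change? Two bonds form, C3-C2 and C6-C1, while C2-C1 drops to a single bond and C3-N4 drops from a triple to a double bond.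

What can you forecast from the structures alone? The forecaster reasoned that the dimethylamide group would lower the empty orbital of the alkene. It expected a small gap between that orbital and the high filled orbital of the ylide. A small gap should bring an early transition state with little distortion of either partner. The forecaster expected a cost from the new quaternary carbon at C2 and from the ring fusion. The forecaster concluded that the barrier should be low but above zero. The forecaster reasoned that two strong sigma bonds would replace two pi bonds. The charge-separated ylide should add to the gain, and the ring fusion should give back a little. The forecaster concluded that the step would run strongly downhill.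

How high is the saddle point? One convention first: unless the sentence names something else, read every energy as electronic energy at ωB97M-V/def2-TZVP on geometries from B3LYP-D3(BJ)/def2-SVP in the gas phase and every barrier as measured from the separated molecules. The calculation finds a barrier of 6.0 kcal/mol at ωB97M-V/def2-TZVP//B3LYP-D3(BJ)/def2-SVP in the gas phase, in electronic energy, above the separated molecules. The blind forecast of 7.0 kcal/mol for the barrier in electronic energy above the separated molecules at ωB97M-V/def2-TZVP//B3LYP-D3(BJ)/def2-SVP in the gas phase lies 1.0 kcal/mol over the calculated value and counts as a hit.

Now change the kind of energy. Zero-point energy brings a barrier of 7.5 kcal/mol at ωB97M-V/def2-TZVP//B3LYP-D3(BJ)/def2-SVP in the gas phase, in electronic energy with zero-point energy, above the separated molecules. Enthalpy shows a barrier of 6.8 kcal/mol at ωB97M-V/def2-TZVP//B3LYP-D3(BJ)/def2-SVP in the gas phase, in enthalpy, above the separated molecules. Free energy gives a barrier of 20.0 kcal/mol at ωB97M-V/def2-TZVP//B3LYP-D3(BJ)/def2-SVP in the gas phase, in free energy (harmonic, 1 atm), above the separated molecules. The low modes after Grimme yield a barrier of 20.2 kcal/mol at ωB97M-V/def2-TZVP//B3LYP-D3(BJ)/def2-SVP in the gas phase, in free energy (low modes after Grimme, 1 atm), above the separated molecules. The standard state of a free energy fixes the reference amount of each molecule, for dissolved species a set concentration in place of a set gas pressure. The harmonic treatment on that footing gives a barrier of 18.1 kcal/mol at ωB97M-V/def2-TZVP//B3LYP-D3(BJ)/def2-SVP in the gas phase, in free energy (harmonic, 1 M), above the separated molecules, and the low modes after Grimme give a barrier of 18.3 kcal/mol at ωB97M-V/def2-TZVP//B3LYP-D3(BJ)/def2-SVP in the gas phase, in free energy (low modes after Grimme, 1 M), above the separated molecules.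

Where do you count from? So far the zero has been the separated molecules. The reactant end of the path holds a minimum of its own, the complex of the two partners. From that complex you get a barrier of 12.1 kcal/mol at ωB97M-V/def2-TZVP//B3LYP-D3(BJ)/def2-SVP in the gas phase, in electronic energy, above the complex of the two partners. The same zero in free energy gives a barrier of 15.3 kcal/mol at ωB97M-V/def2-TZVP//B3LYP-D3(BJ)/def2-SVP in the gas phase, in free energy (harmonic, 1 atm), above the complex of the two partners. Counted from the complex of the two partners the barrier in electronic energy at B3LYP-D3(BJ)/def2-SVP in the gas phase is 7.7 kcal/mol higher than counted from the separated molecules. One caution: in a basis of this size each partner borrows the other's basis functions once the two are close, which lowers the complex and the transition state by a few kcal/mol against the separated molecules (basis-set superposition).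

Where does the step lead? The path shows a -61.0 kcal/mol reaction energy at B3LYP-D3(BJ)/def2-SVP in the gas phase, in electronic energy, between the minima at the two ends of the path. The step has a -69.1 kcal/mol reaction energy at ωB97M-V/def2-TZVP//B3LYP-D3(BJ)/def2-SVP in the gas phase, in electronic energy, between the minima at the two ends of the path. The two sides show a -75.2 kcal/mol reaction energy at ωB97M-V/def2-TZVP//B3LYP-D3(BJ)/def2-SVP in the gas phase, in electronic energy, between the separate, relaxed molecules of the two sides. The blind forecast of -58.0 kcal/mol for the reaction energy in electronic energy between the separate, relaxed molecules of the two sides at ωB97M-V/def2-TZVP//B3LYP-D3(BJ)/def2-SVP in the gas phase lies 17.2 kcal/mol over the calculated value.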